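Let us start with the groups on the reacting atoms in `CC(C)[C:4](=[CH2:9])[N-:1][N+:5]#[C:8]c1ccccc1>>CC(C)[C:4]1=[N:1][N:5]=[C:8](c2ccccc2)[CH2:9]1`. C8 carries a phenyl group, and C9 is a methylene end. C4, bonded to C9, carries an isopropyl group and N1. N1 bears the formal negative charge and N5 the formal positive one. Reading along the left-hand structure, we have a chain of five atoms: C9, C4, N1, N5, C8. Its two ends must meet, and C8-C9 forms. On the way to the right-hand structure, C4-C9 drops to a single bond and N1-C4 rises to a double bond. C8-N5 is drawn triple on the left and double on the right. The product is a ring of five atoms, with the phenyl group and the isopropyl group as its two substituents.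

The step drawn here, read from left to right, is a 1,5-electrocyclisation of an N-vinyl nitrile imine.

The saddle point and the minima on both sides are optimised at B3LYP-D3(BJ)/def2-SVP, and every other level here is a single point on those geometries. How high is the barrier to closing C8-C9? And how far does that number differ from level to level? Unless something else is named, an energy here is an electronic energy at B3LYP-D3(BJ)/def2-SVP in the gas phase, and a barrier is counted from the reactant at its lowest located minimum. The calculation finds a barrier of 17.2 kcal/mol in electronic energy above the reactant at its lowest located minimum at B3LYP-D3(BJ)/def2-SVP in the gas phase. We stay on those geometries, and the next single point yields a barrier of 19.1 kcal/mol in electronic energy above the reactant at its lowest located minimum at B3LYP/def2-SVP//B3LYP-D3(BJ)/def2-SVP in the gas phase. Another functional and another basis set give a barrier of 17.0 kcal/mol in electronic energy above the reactant at its lowest located minimum at M06-2X/6-311+G(d,p)//B3LYP-D3(BJ)/def2-SVP in the gas phase.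

Now we turn to the other end of the path, the ring on the right. What energy belongs to the step as a whole? The optimised structures have a reaction energy in electronic energy between the separate, relaxed molecules of the two sides at B3LYP-D3(BJ)/def2-SVP in the gas phase that comes to -39.9 kcal/mol. The first single point brings a reaction energy in electronic energy between the separate, relaxed molecules of the two sides at B3LYP/def2-SVP//B3LYP-D3(BJ)/def2-SVP in the gas phase that comes to -37.9 kcal/mol. The second brings a reaction energy in electronic energy between the separate, relaxed molecules of the two sides at M06-2X/6-311+G(d,p)//B3LYP-D3(BJ)/def2-SVP in the gas phase that comes to -47.1 kcal/mol.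

Back to the barriers, then, and to the distance of each single point from the geometry's own level. Taking them in the same order, going from B3LYP-D3(BJ)/def2-SVP to B3LYP/def2-SVP//B3LYP-D3(BJ)/def2-SVP, in electronic energy in the gas phase, raises the barrier, counted from the reactant at its lowest located minimum, by 1.9 kcal/mol. For the last pair of levels, going from B3LYP-D3(BJ)/def2-SVP to M06-2X/6-311+G(d,p)//B3LYP-D3(BJ)/def2-SVP, in electronic energy in the gas phase, moves the barrier, counted from the reactant at its lowest located minimum, by 0.2 kcal/mol, which counts as about the same.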